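What could the forecaster know, and what could it not know? It could see the structures and the bonds that change, and it could see no number of the calculation. The drawing shows `C[C:8]#[CH:2].COc1ccc([S:4][OH:1])cc1>>COc1ccc([S@@:4](/[CH:2]=[CH:8]/C)=[O:1])cc1`. The step drawn here, read from left to right, is a syn addition of a sulfenic acid to an alkyne over five centres, giving the vinyl sulfoxide. Partner A is `[CH:2]#[C:8]C`, which bears C2 and C8, and partner B is `COc1ccc([S:4][OH:1])cc1`, which bears O1, S4 and H1. C2 is the terminal alkyne carbon and C8 carries the methyl group. S4 carries the methoxyphenyl ring and O1, and O1 carries H1. C2-S4 and C8-H1 must form, and O1-H1 breaks. Nothing in that drawing states how high the climb is or what the transition state looks like.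

The forecaster reasoned that an alkyne would be a weaker partner than an alkene in this kind of addition. It thought the alkyne carbons would have to rehybridize. It expected a barrier somewhat above that of a simple alkene and below that of a stepwise route. The forecaster judged the overall step to be exothermic, since a weak sulfur-oxygen single bond and an alkyne pi bond would give way to strong new bonds and a sulfinyl group. Both the forming and the breaking bonds should have made substantial progress at the transition state. The forecaster pictured the carbon-sulfur distance as still long, and it pictured the oxygen-hydrogen bond as already stretched. H1 would then be shared between O1 and C8. The forecaster concluded that the transition state was best described as central.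

What has to be established before any of that can be tested? Geometry comes ahead of energy, and a distance needs a yardstick. For the bond to sulfur the yardstick is the finished bond, and the calculation places C2-S4 at 1.81 Å at the product end of the path. How does the saddle point compare? The optimised structure has C2-S4 at 2.36 Å at the transition state. The forecast of 2.40 Å for C2-S4 was 0.04 Å too long, which counts as a hit.

The hydrogen needs the same check, from its starting point. The path opens with O1-H1 at 0.98 Å at the reactant end of the path. The computed geometry then shows O1-H1 at 1.18 Å at the transition state. The forecast of 1.18 Å for O1-H1 was exactly right, which counts as a hit. On the receiving side, the structure has C8-H1 at 1.43 Å, against C8-H1 at 1.10 Å at the product end of the path.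

Distances alone do not yet give a measure of progress, so a second measure is needed. The bond orders are of Wiberg's kind, in the IAO basis and the charges are IAO charges, at B3LYP-D3(BJ)/def2-SVP. What do the three bonds report? C2-S4 has made 44% of its change in bond order at the transition state, and C8-H1 has made 38% of its change in bond order. O1-H1 has made 39% of its change in bond order, and O1-H1 and C8-H1 are about equally far along at the transition state. Along the path O1-H1 and C8-H1 change together. Does anything divide the path? The path runs in one stage. The bond between the alkyne carbons stands at a C8-C2 bond order of 2.35 at the transition state. On average the three forming and breaking bonds stand at 41% of their change in bond order. The blind forecast that the transition state would be central holds: the saddle point is central.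

Has charge moved between the partners by then? Partner B has given up 0.14 e of charge at the transition state, and partner A has taken up 0.14 e of charge at the transition state.

That leaves the energy, and an energy needs a convention. The level is PBE0-D3(BJ)/def2-SVP//B3LYP-D3(BJ)/def2-SVP in the gas phase and the energies are given in electronic energy, unless something else is named; a barrier is counted from the separated molecules. What do the frontier orbitals offer? The gap from the HOMO of partner A to the LUMO of partner B at B3LYP-D3(BJ)/def2-SVP, 6.7 eV, and the gap from the HOMO of partner B to the LUMO of partner A at B3LYP-D3(BJ)/def2-SVP, 6.8 eV, are about the same. What does it cost to bring each partner into its transition-state shape? The electronic distortion energy of partner A at B3LYP-D3(BJ)/def2-SVP in the gas phase, 18.4 kcal/mol, is smaller than that of partner B, 20.8 kcal/mol. And between the two once they are distorted? The calculation has an electronic interaction energy of -28.2 kcal/mol between the two distorted partners at the transition state at B3LYP-D3(BJ)/def2-SVP in the gas phase. How high is the climb itself? One functional gives a 10.9 kcal/mol barrier in electronic energy above the separated molecules at B3LYP-D3(BJ)/def2-SVP in the gas phase. The figure under the stated convention is an 8.4 kcal/mol barrier in electronic energy above the separated molecules at PBE0-D3(BJ)/def2-SVP//B3LYP-D3(BJ)/def2-SVP in the gas phase. The blind forecast of 21.0 kcal/mol for the barrier in electronic energy above the separated molecules at PBE0-D3(BJ)/def2-SVP//B3LYP-D3(BJ)/def2-SVP in the gas phase was 12.6 kcal/mol too high.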